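`CC[S+:3]([CH2:5][CH3:9])[CH-:8]c1cccnc1`

I start with what is drawn. S3 carries a positive charge and three carbons: C5 of one ethyl group, the first carbon of a second ethyl group, and C8. C8 carries a negative charge, one hydrogen and a pyridine ring. C5 is joined to C9, and C9 carries H9. The reaction as drawn is `CC[S+:3]([CH2:5][CH3:9])[CH-:8]c1cccnc1>>[CH2:9]=[CH2:5].CC[S:3][CH2:8]c1cccnc1`.

The step drawn here, read from left to right, is an alpha',beta elimination of a free sulfonium ylide over five centres, the ylide carbon taking the beta hydrogen, giving an alkene and a sulfide.

I read off the changes. H9-C8 forms. H9-C9 breaks. C5-S3 breaks. C9-C5 rises to a double bond. That leaves the alkene `C=C` and the sulfide `CCSCc1cccnc1`, with the second ethyl group still on sulfur.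

Now the cost. The forecaster reasoned that the pyridine ring would delocalise the negative charge on C8. It reasoned that this weaker base would face a barrier above that of a bare carbanion. The forecaster expected no extra acidity at H9, and it expected proton transfer to be the main cost. The forecaster thought that breaking the bond to positive sulfur would be comparatively easy. The forecaster guessed a value for the barrier from that balance.

Then the overall energy. The forecaster pictured a charge-separated reactant going to two closed-shell neutral molecules. It reasoned that a new pi bond and a new carbon-hydrogen bond would outweigh one weak carbon-sulfur bond, mistakenly leaving out the H9-C9 bond, which also breaks. It expected a clearly downhill step.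

I commit to those questions and turn to energies. Unless something else is named, an energy here is an electronic energy at ωB97M-V/def2-TZVP on geometries from B3LYP-D3(BJ)/def2-SVP in the gas phase and a barrier is counted from the reactant at its lowest located minimum.

How high is the saddle point? The calculation gives a barrier that comes to 23.4 kcal/mol above the reactant at its lowest located minimum, in electronic energy at ωB97M-V/def2-TZVP//B3LYP-D3(BJ)/def2-SVP in the gas phase. Concerning the climb, the blind forecast of 24.0 kcal/mol for the barrier in electronic energy above the reactant at its lowest located minimum at ωB97M-V/def2-TZVP//B3LYP-D3(BJ)/def2-SVP in the gas phase proved 0.6 kcal/mol too high, which counts as a hit.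

Where else can the count start? The path has a minimum of its own at the reactant end. That start gives a barrier that comes to 22.2 kcal/mol above the minimum at the reactant end of the path, in electronic energy at ωB97M-V/def2-TZVP//B3LYP-D3(BJ)/def2-SVP in the gas phase.

I keep the structures and vary the level. Keeping the structures of the saddle point and of the minima on both sides as B3LYP-D3(BJ)/def2-SVP gave them, the barrier in electronic energy above the reactant at its lowest located minimum in the gas phase is 13.9 kcal/mol at B3LYP-D3(BJ)/def2-SVP, 17.2 kcal/mol at B3LYP-D3(BJ)/def2-TZVP, 16.3 kcal/mol at PBE0-D3(BJ)/def2-SVP, 19.7 kcal/mol at PBE0-D3(BJ)/def2-TZVP and 23.4 kcal/mol at ωB97M-V/def2-TZVP.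

I take each shift in turn. I change the basis alone. With B3LYP-D3(BJ)/def2-SVP as the reference, B3LYP-D3(BJ)/def2-TZVP//B3LYP-D3(BJ)/def2-SVP gives a barrier, counted from the reactant at its lowest located minimum, that is 3.3 kcal/mol higher, in electronic energy in the gas phase. I change the functional alone. With B3LYP-D3(BJ)/def2-SVP as the reference, PBE0-D3(BJ)/def2-SVP//B3LYP-D3(BJ)/def2-SVP gives a barrier, counted from the reactant at its lowest located minimum, that is 2.4 kcal/mol higher, in electronic energy in the gas phase. I change both. With B3LYP-D3(BJ)/def2-SVP as the reference, PBE0-D3(BJ)/def2-TZVP//B3LYP-D3(BJ)/def2-SVP gives a barrier, counted from the reactant at its lowest located minimum, that is 5.8 kcal/mol higher, in electronic energy in the gas phase.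

Last, I surround the molecule with a continuum. One solvent comes with two models. Going from the gas phase to a conductor-like polarizable continuum model of acetonitrile at B3LYP-D3(BJ)/def2-SVP, in electronic energy, raises the barrier, counted from the reactant at its lowest located minimum, by 3.1 kcal/mol. Going from the gas phase to the SMD (solvation model based on density) continuum model of acetonitrile at B3LYP-D3(BJ)/def2-SVP, in electronic energy, raises the barrier, counted from the reactant at its lowest located minimum, by 3.5 kcal/mol. The other solvent gets the same two models. Going from the gas phase to a conductor-like polarizable continuum model of toluene at B3LYP-D3(BJ)/def2-SVP, in electronic energy, raises the barrier, counted from the reactant at its lowest located minimum, by 1.5 kcal/mol. Going from the gas phase to the SMD (solvation model based on density) continuum model of toluene at B3LYP-D3(BJ)/def2-SVP, in electronic energy, raises the barrier, counted from the reactant at its lowest located minimum, by 1.7 kcal/mol.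

Where does the step lead? I arrive at a -22.2 kcal/mol reaction energy between the minima at the two ends of the path, in electronic energy at ωB97M-V/def2-TZVP//B3LYP-D3(BJ)/def2-SVP in the gas phase. I also note a -22.9 kcal/mol reaction energy between the minima at the two ends of the path, in electronic energy at B3LYP-D3(BJ)/def2-SVP in the gas phase. I finish with a -19.8 kcal/mol reaction energy between the separate, relaxed molecules of the two sides, in electronic energy at ωB97M-V/def2-TZVP//B3LYP-D3(BJ)/def2-SVP in the gas phase. The blind forecast of -20.0 kcal/mol for the reaction energy in electronic energy between the separate, relaxed molecules of the two sides at ωB97M-V/def2-TZVP//B3LYP-D3(BJ)/def2-SVP in the gas phase proved 0.2 kcal/mol too low, which counts as a hit.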